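What the forecaster could see: the two structures, the bonds that change, the level, the medium and what was being asked. What it could not see: any number from the calculation. The drawn step is `C=C/[CH:4]=[N+:3](\C)[CH2-:9].c1coc(C[C:6]#[CH:2])n1>>C=C[C@@H:4]1[N:3](C)[CH2:9][CH:2]=[C:6]1Cc1ncco1`. As drawn, from left to right, this step is a 1,3-dipolar cycloaddition of an azomethine ylide to an alkyne. Partner A is `C=C/[CH:4]=[N+:3](/[CH2-:9])C`, which bears N3, C4 and C9, and partner B is `[CH:2]#[C:6]Cc1ncco1`, which bears C2 and C6. Reading the drawing: C9 is a bare methylene end of the ylide, C4 carries the vinyl group and N3 carries the methyl group. C2 is the terminal alkyne carbon, and C6 carries the methylene link to the oxazole ring. Two bonds form, C4-C6 and C9-C2, and a five-membered ring closes.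

The forecaster judged this ylide to be high in energy and quick to react. It reasoned that the alkyne would be a poor partner, since the oxazolylmethyl group would neither withdraw strongly nor conjugate with the triple bond. The barrier should therefore be not as low as an activated alkyne would allow. The forecaster reasoned that C9 would carry more of the negative charge and would pair with C2 as the more electrophilic end. C9-C2 should therefore be the shorter forming bond at the transition state, and C4-C6 should be the longer one. The forecaster concluded that so reactive a ylide would place the transition state early on the path.

Now the calculation, starting with the shape of the path: the path runs in one stage. The optimised saddle point has a C4-C6 distance of 2.58 Å at the transition state. The forecast of 2.45 Å for C4-C6 turned out 0.13 Å too short, which counts as a hit. The same structure has a C9-C2 distance of 2.34 Å. The forecast of 2.20 Å for C9-C2 turned out 0.14 Å too short, which counts as a hit. The closed ring has a C4-C6 distance of 1.52 Å at the product end of the path and a C9-C2 distance of 1.50 Å.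

Next, the electrons, where charges are IAO charges and bond orders are Wiberg bond orders in the IAO basis, at B3LYP-D3(BJ)/def2-SVP. Of the bonds present from the start, the saddle point has C4-N3 with a bond order of 1.28 at the transition state, N3-C9 with a bond order of 1.34 and C6-C2 with a bond order of 2.61. For the new bonds the computed values are C4-C6 with a bond order of 0.17 and C9-C2 with a bond order of 0.26. C4-C6 stands at 16% of its change in bond order, and C9-C2 stands at 24% of its change in bond order. On average the two forming bonds stand at 20% of their change in bond order. The blind forecast that the transition state would be early holds: the transition state is early.

Charge flow between the two molecules is worth writing down too: partner A has given up 0.11 e of charge at the transition state, and partner B has taken up 0.11 e of charge at the transition state. On the orbital side, the gap from the HOMO of partner A to the LUMO of partner B at B3LYP-D3(BJ)/def2-SVP, 3.9 eV, is smaller than the gap from the HOMO of partner B to the LUMO of partner A at B3LYP-D3(BJ)/def2-SVP, 6.0 eV.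

Then the energies. Unless the sentence names something else, read every energy as electronic energy at ωB97M-V/def2-TZVP on geometries from B3LYP-D3(BJ)/def2-SVP in the gas phase and every barrier as measured from the separated molecules. Bending both molecules into their saddle-point shapes has a price: the electronic distortion energy of partner B at B3LYP-D3(BJ)/def2-SVP in the gas phase, 7.9 kcal/mol, is larger than that of partner A, 5.5 kcal/mol. Against that price stands an electronic interaction energy of -20.0 kcal/mol between the two distorted partners at the transition state at B3LYP-D3(BJ)/def2-SVP in the gas phase. Starting from the complex of the two partners, the calculation gives a 5.8 kcal/mol barrier above the complex of the two partners, in electronic energy at ωB97M-V/def2-TZVP//B3LYP-D3(BJ)/def2-SVP in the gas phase. The figure for the whole encounter is a -3.3 kcal/mol barrier above the separated molecules, in electronic energy at ωB97M-V/def2-TZVP//B3LYP-D3(BJ)/def2-SVP in the gas phase. The blind forecast of 11.0 kcal/mol for the barrier in electronic energy above the separated molecules at ωB97M-V/def2-TZVP//B3LYP-D3(BJ)/def2-SVP in the gas phase turned out 14.3 kcal/mol too high. Counted from the separated molecules this barrier is negative: the two first bind to a complex 9.1 kcal/mol below them, and the saddle point still lies below where they started.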